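`C/[CH:1]=[C:8](C)\[N:6]=[C:7](\N)O`

Let us start with the bonds. One bond has to be made: C7-C1 forms, and it joins the two ends of the chain C1, C8, N6, C7. In the same step C8-C1 drops to a single bond, C8-N6 rises to a double bond, and C7-N6 drops to a single bond. We write the reactant as `C/[CH:1]=[C:8](C)\[N:6]=[C:7](\N)O` and the product as `C[CH:1]1[C:7](N)(O)[N:6]=[C:8]1C`. In the reactant, C1 carries a methyl group and a hydrogen, C8 carries a methyl group, and C7 carries the amino group and the hydroxyl group. In the product, C7 keeps both of these groups and is now bonded to C1 as well, so a ring has closed. At the saddle point the reacting atoms form a ring of four atoms: C1, C8, N6 and C7.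

What do we want to know at this board? How high is the climb to that saddle point? Where does the product lie against the reactant? And how much do these numbers move when we keep the structures and change the level?

We need a convention for the energies, and here it is: barriers are counted from the minimum at the reactant end of the path; unless something else is named they are given in electronic energy, in the gas phase, at B3LYP-D3(BJ)/def2-SVP.

We begin with the level that found the geometries. For the ring closure the calculation gives a 52.1 kcal/mol barrier in electronic energy above the minimum at the reactant end of the path at B3LYP-D3(BJ)/def2-SVP in the gas phase. The two ends of the path are separated by a reaction energy in electronic energy between the minima at the two ends of the path at B3LYP-D3(BJ)/def2-SVP in the gas phase that comes to 23.0 kcal/mol.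

Next we go to the second level on our board, as single points. They yield a 52.3 kcal/mol barrier in electronic energy above the minimum at the reactant end of the path at B3LYP/def2-SVP//B3LYP-D3(BJ)/def2-SVP in the gas phase. As for the shift, going from B3LYP-D3(BJ)/def2-SVP to B3LYP/def2-SVP//B3LYP-D3(BJ)/def2-SVP, in electronic energy in the gas phase, moves the barrier, counted from the minimum at the reactant end of the path, by 0.1 kcal/mol, which counts as about the same. For the product side we find a reaction energy in electronic energy between the minima at the two ends of the path at B3LYP/def2-SVP//B3LYP-D3(BJ)/def2-SVP in the gas phase that comes to 22.6 kcal/mol.

Then we turn to the remaining level on our board, again as single points. The closure now has a 54.1 kcal/mol barrier in electronic energy above the minimum at the reactant end of the path at M06-2X/def2-TZVP//B3LYP-D3(BJ)/def2-SVP in the gas phase. With it comes a reaction energy in electronic energy between the minima at the two ends of the path at M06-2X/def2-TZVP//B3LYP-D3(BJ)/def2-SVP in the gas phase that comes to 19.9 kcal/mol. Set against the geometry's own level, going from B3LYP-D3(BJ)/def2-SVP to M06-2X/def2-TZVP//B3LYP-D3(BJ)/def2-SVP, in electronic energy in the gas phase, raises the barrier, counted from the minimum at the reactant end of the path, by 2.0 kcal/mol.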